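`C[c:5]1[n:9][cH:2][cH:6][n:1][n:8]1.C[C:10](C)=[CH2:4]>>C[C@:5]12[N:9]=[CH:2][C@H:6]([N:1]=[N:8]1)[CH2:4][C:10]2(C)C`

`C[c:5]1[n:9][cH:2][cH:6][n:1][n:8]1.CC(=O)N[C:10](C)=[CH2:4]>>CC(=O)N[C@@:10]1(C)[C@:5]2(C)[N:9]=[CH:2][C@@H:6]([N:1]=[N:8]2)[CH2:4]1`

The pair shown is made of two reactions of a single class: each time, from left to right as drawn, a Diels-Alder reaction of an azine with an alkene or allene.

The methyl member and the acetamido member have the same azine on the left-hand side: a six-membered ring of C5, N9, C2, C6, N1 and N8, with a methyl group on C5. Beside it stands an alkene with its double bond between C10 and the methylene end C4. The right-hand side of each reaction is one bicyclic product, in which C5 and C6 are joined by three bridges of two atoms each: N8 and N1, N9 and C2, C10 and C4. Two bonds are new on the right-hand side, C5-C10 and C6-C4. No pair of atoms bonded on the left-hand side comes apart. C10-C4 drops to a single bond, and so do C5-N8, N1-C6, C5-N9 and C2-C6 in the former ring. N8-N1 rises to a double bond, and N9-C2 rises to a double bond. The one group that is changed sits on C10: a methyl group in the methyl member, and in the acetamido member an acetamido group attached through its nitrogen. On both sides of each reaction it stands directly on C10, an atom whose bonds change.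

Lower means further towards the negative; at 1.0 kcal/mol or less apart, two reaction energies are too close to call; what is compared throughout is the electronic reaction energy at B3LYP-D3(BJ)/def2-SVP; the structures of reactants and products were optimised once, in the gas phase, and both media use them; a reaction energy is, for both members, the difference between the separate, relaxed molecules of the two sides, left-hand side subtracted from right-hand side.

The methyl member's reaction energy in the gas phase amounts to -11.2 kcal/mol, the acetamido member's to -9.7 kcal/mol, so that the methyl member lies 1.5 kcal/mol lower.

For the reaction energy in a conductor-like polarizable continuum model of acetonitrile the calculation returns -10.0 kcal/mol for the methyl member and -6.9 kcal/mol for the acetamido member: a difference of 3.1 kcal/mol, and the methyl member lies lower.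

The acetamido member's reaction energy less the methyl member's equals the energy of an exchange on paper, in which the acetamido member's reaction runs forwards and the methyl member's backwards.

Putting the conductor-like model of acetonitrile in place of the gas phase shifts the methyl member's reaction energy by +1.2 kcal/mol and the acetamido member's by +2.8 kcal/mol: the difference goes from +1.5 kcal/mol to +3.1 kcal/mol, a change of 1.6 kcal/mol.

Within the class (319 counted pairs from 277 reactions), signs aside, the median is 1.5 kcal/mol for a reaction energy's shift and 0.7 kcal/mol for a difference's change, and 1.3 kcal/mol bounds the change in eight pairs out of ten; a lower member can be named in the gas phase in 233 pairs: in the conductor-like model of acetonitrile the same member is lower in 207, the other in none, and the call is too close in 26; this pair is one of the pairs counted for the class.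

On a further pair from this class, carry the difference in the gas phase over unchanged; eight times out of ten the difference in the conductor-like model of acetonitrile lies within 1.3 kcal/mol of that; of the 233 ranked pairs the ranking survives in 207; for a single reaction energy the median shift is 1.5 kcal/mol: at least twice a difference's 0.7 kcal/mol; what is measured is the change of medium, not the error of the continuum model.

This pair: a change of 1.6 kcal/mol in the difference, outside the 1.3 kcal/mol that covers eight pairs in ten; the methyl member stays the lower member, in the gas phase and in the conductor-like model of acetonitrile.

How often such an estimate holds was counted on some computed cases of the class; for further cases it may hold less often.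

On the same geometries the more reliable ωB97M-V/def2-TZVP gives gas-phase reaction energies of -15.6 kcal/mol for the methyl member and -15.4 kcal/mol for the acetamido member. By those values the two reaction energies are too close to rank.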